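At the reactant end of the path every bond is still as drawn on the left of this reaction: `C[Si](C)(C)[C@H:4]1[C:3](=O)[CH:2]=[C:8]1C1CC1>>C[Si](C)(C)/[CH:4]=[C:8](/C1CC1)[CH:2]=[C:3]=O`. The molecule on the left is a four-membered carbon ring that holds a ketone and one carbon-carbon double bond. The molecule on the right is an open chain that ends in a ketene.

The step drawn here, read from left to right, is an electrocyclic ring opening of a cyclobutenone to a vinylketene.

Walk round the reactant by its labels. C3 is the ketone carbon, bonded to its oxygen, to C2 and to C4. C2 carries one hydrogen and is double-bonded to C8. C8 carries the cyclopropyl group and is bonded to C4, and C4 links back to C3 to close the ring. C4 is the saturated ring carbon: it bears one hydrogen and the trimethylsilyl group, and it is a stereocentre, drawn with a defined configuration.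

Now the groups at the reacting atoms. The silicon sits directly on C4, one end of the bond that breaks, and the carbonyl oxygen sits on C3, the other end of that bond. The cyclopropyl group sits on C8, the neighbour of both C4 and C2. C2 has its hydrogen and nothing else.

Then the bonds. C3-C4 breaks, and that opens the ring. No new link between atoms appears: the other three bonds that change are already in place in the reactant. C3-C2 rises to a double bond, and C3 then has two double bonds, one to C2 and one to oxygen, which makes up the ketene end. C8-C4 rises to a double bond. C2-C8 drops to a single bond.

Read along the product, the four carbons stand in a row, C4, C8, C2, C3, with the oxygen at the end of the chain. C4 bears the trimethylsilyl group and one hydrogen, C8 bears the cyclopropyl group, and C2 bears one hydrogen. C4 is now an alkene carbon, and its stereocentre is gone. As drawn, the silyl group and C2 stand on the same side of the C4-C8 double bond. The cyclopropyl ring and the bond from silicon to C4 appear in both structures as drawn.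

A bond's progress is the share made of its change in Wiberg bond order from end to end of the path; the energies, electronic, in the gas phase, at B3LYP-D3(BJ)/def2-SVP, count from the minimum at the reactant end of the path. This step's barrier is 21.4 kcal/mol and its reaction energy +2.3 kcal/mol. At the saddle point C3-C4 measures 2.15 Å (bond order 0.41). The breaking bond has come 59% of its way at the saddle point; the 632 steps of its class computed alike show a median of 59%, eight of ten between 56% and 63%: this step lies inside that span. These steps split at their median reaction energy, -1.5 kcal/mol: the half with the lower reaction energies has its saddle points at a median of 58%, the other half at 60%: in this class the bonds have come less far at the saddle points of the steps with the lower reaction energies; this step is of the half with the higher reaction energies. Three classes, computed alike and ordered by their median reaction energies, each with that median and, behind it, the median of how far the bonds have come at its saddle points: 233 steps of the kind a 1,3-dipolar cycloaddition of a diazo compound to an alkyne: -44.0 kcal/mol, 27%; 32 steps of the kind a cycloreversion of a primary ozonide to a carbonyl oxide and a carbonyl compound: -10.1 kcal/mol, 54%; this step's own class, 632 steps: -1.5 kcal/mol, 59%. Within 4 points of the median of this step's class: there lie eight of ten or more of its steps, and so much a next step of the class has to allow for; less far the lower that next step's reaction energy.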